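How high is the barrier when this azide meets this alkyne, and how far does that number differ from one level of theory to another?

Begin with the drawing, which needs no computer: `Clc1ccc([N:7]=[N+:3]=[N-:2])cc1.OC[C:6]#[CH:4]>>OC[c:6]1[n:7](-c2ccc(Cl)cc2)[n:3][n:2][cH:4]1`. On the azide, N7 carries the chlorophenyl ring, N3 in the middle has the positive formal charge, and N2 at the end has the negative one. On the alkyne, C6 carries the hydroxymethyl group and C4 is the end that bears a hydrogen. Two bonds form, N7-C6 and N2-C4. The drawn product holds a five-membered ring of three nitrogens and two carbons. In that ring the carbon with the hydroxymethyl group is bonded directly to the nitrogen with the chlorophenyl ring.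

As drawn, from left to right, this step is a 1,3-dipolar cycloaddition of an azide to an alkyne.

Two questions are open now. How high is the saddle point between these two sides? And how much does its height change when the level of theory changes while the structures stay put?

The saddle point and the minima on both sides were optimised at B3LYP-D3(BJ)/def2-SVP, and every other level here is a single point on those structures. Unless something else is named, an energy here is an electronic energy at B3LYP-D3(BJ)/def2-SVP in the gas phase and a barrier is counted from the separated molecules. The geometry's own level puts the saddle point at a 10.0 kcal/mol barrier at B3LYP-D3(BJ)/def2-SVP in the gas phase, in electronic energy, above the separated molecules. For the whole step the calculation gives a reaction energy of -74.5 kcal/mol at B3LYP-D3(BJ)/def2-SVP in the gas phase, in electronic energy, between the separate, relaxed molecules of the two sides.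

Now keep the structures and change the level: the step has a 17.2 kcal/mol barrier at M06-2X/6-311+G(d,p)//B3LYP-D3(BJ)/def2-SVP in the gas phase, in electronic energy, above the separated molecules, and its two sides are separated by a reaction energy of -72.9 kcal/mol at M06-2X/6-311+G(d,p)//B3LYP-D3(BJ)/def2-SVP in the gas phase, in electronic energy, between the separate, relaxed molecules of the two sides. What is the shift against the starting level? In electronic energy in the gas phase, the change from B3LYP-D3(BJ)/def2-SVP to M06-2X/6-311+G(d,p)//B3LYP-D3(BJ)/def2-SVP raises the barrier, counted from the separated molecules, by 7.2 kcal/mol.

With another basis set the step has a 20.1 kcal/mol barrier at M06-2X/def2-TZVP//B3LYP-D3(BJ)/def2-SVP in the gas phase, in electronic energy, above the separated molecules. The whole step then stands at a reaction energy of -69.9 kcal/mol at M06-2X/def2-TZVP//B3LYP-D3(BJ)/def2-SVP in the gas phase, in electronic energy, between the separate, relaxed molecules of the two sides. Measured against the starting level, in electronic energy in the gas phase, the change from B3LYP-D3(BJ)/def2-SVP to M06-2X/def2-TZVP//B3LYP-D3(BJ)/def2-SVP raises the barrier, counted from the separated molecules, by 10.1 kcal/mol.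

The last level pairs a different functional with the basis set of the geometry, and on the same structures the saddle point comes out as a 14.5 kcal/mol barrier at ωB97X-D/def2-SVP//B3LYP-D3(BJ)/def2-SVP in the gas phase, in electronic energy, above the separated molecules. For the step as a whole there is a reaction energy of -81.0 kcal/mol at ωB97X-D/def2-SVP//B3LYP-D3(BJ)/def2-SVP in the gas phase, in electronic energy, between the separate, relaxed molecules of the two sides. And the shift for this last one? In electronic energy in the gas phase, the change from B3LYP-D3(BJ)/def2-SVP to ωB97X-D/def2-SVP//B3LYP-D3(BJ)/def2-SVP raises the barrier, counted from the separated molecules, by 4.5 kcal/mol.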